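`c1ccc([C:4]#[N+:7][CH2-:5])cc1.COC[C:6]#[N:3]>>COC[C:6]1=[N:3][CH2:5][N:7]=[C:4]1c1ccccc1`

`[CH:4]#[N+:7][CH2-:5].COC[C:6]#[N:3]>>COC[C:6]1=[N:3][CH2:5][N:7]=[CH:4]1`

The pair shown is made of two reactions of a single class: from left to right as drawn, a 1,3-dipolar cycloaddition of a nitrile ylide to a cyano group each time.

A single group changes from one reaction to the other: C4 bears a phenyl ring in the phenyl member and a hydrogen atom in the hydrogen member. The left-hand side of each reaction holds two molecules. One is the nitrile ylide, in which C4 is triply bonded to N7 and N7 is singly bonded to the methylene carbon C5, with a formal positive charge on N7 and a formal negative charge on C5. The other, common to both members, is methoxyacetonitrile, whose cyano group consists of C6 and N3. The right-hand side holds one molecule, built on a five-membered ring with two nitrogen atoms. The ring runs C4, C6, N3, C5, N7 and back to C4. Two new bonds stand there that the left-hand side lacks: C4-C6 and C5-N3. C6-N3, a triple bond on the left, is a double bond on the right. The triple bond of the ylide is also a double bond on the right, and the formal charges are gone. The changed group sits directly on C4 on both sides: on the end carbon of the ylide at the left, on a ring carbon at the right, each time an atom whose bonds change.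

Structures are not part of the comparison: reactants and products are those of B3LYP-D3(BJ)/def2-SVP, and so are the harmonic frequencies; one definition serves both members: right-hand side less left-hand side, taken between the separate, relaxed molecules of the two sides; what is compared throughout is the reaction energy at B3LYP-D3(BJ)/def2-SVP in the gas phase; which member has the lower, that is the more negative, reaction energy is said only for differences above 1.0 kcal/mol; in the free energies the temperature is 298.15 K and each molecule is an ideal gas at 1 atm; both reactions join two molecules into one; the entropy lost with the free motion of two molecules enters only the free energy, with a plus sign. The phenyl member's reaction energy in electronic energy amounts to -64.4 kcal/mol, the hydrogen member's to -62.7 kcal/mol; the phenyl member's reaction energy is the lower of the two, by 1.7 kcal/mol. For the reaction energy in free energy the calculation returns -44.6 kcal/mol for the phenyl member and -44.3 kcal/mol for the hydrogen member, 0.3 kcal/mol from each other: no lower member is named. On paper, the hydrogen member's reaction forwards and the phenyl member's backwards add up to an exchange, whose energy is the hydrogen member's reaction energy less the phenyl member's. From electronic energy to free energy, +19.8 kcal/mol is the shift of the phenyl member's reaction energy and +18.4 kcal/mol that of the hydrogen member's; that takes the difference from +1.7 kcal/mol to +0.3 kcal/mol: a change of 1.4 kcal/mol. For 38 pairs from 30 reactions of the class, by size, reaction energies shift by 18.7 kcal/mol in the median and differences change by 0.7 kcal/mol; eight in ten differences change by no more than 1.4 kcal/mol; a lower member is named in electronic energy in 27 pairs; in free energy that member stays lower in 24, gives way in 1, and the call is too close in 2; that count includes this pair. Given a further pair from this class, estimate the difference in free energy by the one in electronic energy; eight times out of ten the two lie within 1.4 kcal/mol; in 24 of the 27 ranked pairs the lower member stays the same; the 0.7 kcal/mol of a difference compares with 18.7 kcal/mol for a reaction energy on its own: at least double; what is measured is the change of the kind of energy, not the error of the harmonic treatment. Carried over unchanged, this pair's difference would be off by 1.4 kcal/mol, within the 1.4 kcal/mol allowed; and a ranking is possible in electronic energy (the phenyl member lower) but not in free energy.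

How often such an estimate holds was counted on some computed cases of the class; for further cases it may hold less often.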